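`[CH:8]#[N+:6][O-:2].C[C:3](C)=[CH2:1]>>C[C:3]1(C)[O:2][N:6]=[CH:8][CH2:1]1`

`Br[C:8]#[N+:6][O-:2].C[C:3](C)=[CH2:1]>>C[C:3]1(C)[O:2][N:6]=[C:8](Br)[CH2:1]1`

One class holds both reactions shown: taken from left to right as drawn, either one is a 1,3-dipolar cycloaddition of a nitrile oxide to an alkene.

The hydrogen member carries a hydrogen atom on C8 and the bromo member a bromine atom there; that is the single change between the two structures. In both members, the left-hand side holds two separate molecules: a nitrile oxide with the chain C8, N6, O2, and an alkene with a methylene end at C1 and two methyl groups on C3. The right-hand side holds one molecule, with a five-membered ring of O2, N6, C8, C1 and C3. This ring has two bonds absent from the left-hand side, C8-C1 and O2-C3. The C1-C3 double bond drops to a single bond, and the C8-N6 triple bond becomes a double bond. The formal charges on N6 and O2 are gone. The changed group sits directly on C8, an atom whose bonds change, on each side: on the left-hand side C8 has N6 as its other neighbour, and on the right-hand side N6 and C1.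

Reaction energies are ranked with their signs, the more negative being the lower, and not ranked at 1.0 kcal/mol or less apart; one definition serves both members: right-hand side less left-hand side, taken between the separate, relaxed molecules of the two sides; the four numbers rest on the structures optimised at B3LYP-D3(BJ)/def2-SVP, on which the harmonic frequencies are computed at the same level; the level B3LYP-D3(BJ)/def2-SVP and the gas phase are common to the four reaction energies; the conditions behind a free energy are an ideal gas at 1 atm for each molecule, and 298.15 K; where two molecules become one, the free motion of two is traded for vibration in one, and the entropy so lost puts the reaction energy in free energy above the electronic one.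

The hydrogen member has a reaction energy of -45.0 kcal/mol in electronic energy, the bromo member one of -53.2 kcal/mol; the difference comes to 8.2 kcal/mol, and the lower value belongs to the bromo member.

For the reaction energy in free energy the calculation returns -28.7 kcal/mol for the hydrogen member and -37.0 kcal/mol for the bromo member; the difference comes to 8.3 kcal/mol, and the lower value belongs to the bromo member.

Run the bromo member's reaction forwards and the hydrogen member's backwards, on paper: the energy of that exchange is the bromo member's reaction energy less the hydrogen member's.

The step from electronic energy to free energy changes the reaction energy of the hydrogen member by +16.3 kcal/mol and that of the bromo member by +16.2 kcal/mol; that takes the difference from -8.2 kcal/mol to -8.3 kcal/mol: a change of 0.1 kcal/mol.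

For 865 pairs from 961 reactions of the class, a pair's difference changes by a median of 0.5 kcal/mol, against 17.2 kcal/mol for a reaction energy alone, both as sizes; in eight pairs out of ten the change is 1.0 kcal/mol or less; 624 pairs can be ranked in electronic energy, and in free energy the ranking is unchanged in 553, reversed in none and lost, as too close, in 71; this pair is part of that count.

Looking ahead to the next pair of this class, estimate the difference in free energy by the one in electronic energy; eight times out of ten the two lie within 1.0 kcal/mol; the ranking is kept in 553 of 624 ranked pairs; single reaction energies are shifted at least twice as much, 17.2 kcal/mol against 0.5 kcal/mol in the median; the counts compare one setting with the other and give no verdict on the harmonic treatment.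

In this pair the difference changes by 0.1 kcal/mol, within the rule's 1.0 kcal/mol; the bromo member stays the lower member, in electronic energy and in free energy.

How often such an estimate holds was counted on some computed cases of the class; for further cases it may hold less often.

On the same geometries the more reliable ωB97M-V/def2-TZVP gives electronic reaction energies of -51.3 kcal/mol for the hydrogen member and -60.7 kcal/mol for the bromo member.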